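The bonds to be made in `C1CC1[N+:5](=[CH2:7])[O-:8].N#CC[CH:9]=[CH2:6]>>N#CC[C@H:9]1[CH2:7][N:5](C2CC2)[O:8][CH2:6]1` are two new ones, C7-C9 and O8-C6. Nothing drawn is cut outright. Two double bonds pay for the new pair: C7-N5 drops to a single bond, and C9-C6 drops to a single bond. N5-O8 is one line on both sides of the arrow, but the drawn charges on it are gone in the product: N5 carries a plus and O8 a minus in `C=[N+]([O-])C1CC1`, and both atoms are neutral in `N#CC[C@@H]1CON(C2CC2)C1`.

Now the partners, atom by atom. `C1CC1[N+:5](=[CH2:7])[O-:8]` is a nitrone: C7 is a methylene end, double-bonded to N5, and N5 holds O8 and a cyclopropyl ring. `N#CC[CH:9]=[CH2:6]` is a terminal alkene: C6 is the methylene end, and C9 carries one hydrogen and a cyanomethyl arm, a methylene carbon with the cyano group on it. Three atoms of the nitrone, C7, N5 and O8, meet two atoms of the alkene, C9 and C6. The ends of the three-atom chain find the two alkene carbons in one particular way: C7 goes to C9, the carbon with the arm, and O8 goes to C6, the plain methylene end. The cyclopropyl ring and the cyano group carry no changing bond.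

At the saddle point the five reacting atoms form a ring, and the shape is exo. In the product as drawn, O8, N5, C7, C9 and C6 make a saturated ring of five atoms, with O8 bonded to both N5 and C6. N5 keeps the cyclopropyl ring, and C9 keeps the cyanomethyl arm and is drawn as a stereocentre. How high is the saddle point of this step?

Energies are electronic, at B3LYP-D3(BJ)/def2-SVP; the barrier is counted from the complex of the two partners; each number in a solvent rests on single points at the gas-phase geometries and is set against the gas phase; 0.5 kcal/mol or less counts as about the same. The calculation gives the step a barrier of 18.2 kcal/mol in the gas phase. The conductor-like model lowers the barrier by 0.4 kcal/mol in acetonitrile and lowers it by 0.2 kcal/mol in toluene: both count as about the same as in the gas phase. SMD lowers the barrier by 1.0 kcal/mol in acetonitrile and lowers it by 0.6 kcal/mol in toluene. Between the conductor-like model and SMD the barrier differs most for acetonitrile: by 0.6 kcal/mol, SMD's being the lower. Charges are IAO charges. The labelled atoms are C7, N5 and O8 of the nitrone and C9 and C6 of the alkene: at them C7-C9 forms, O8-C6 forms, C7-N5 drops to a single bond, C9-C6 drops to a single bond, and N5-O8 is drawn single throughout. At the transition state the labelled atoms bear 0.31 e less charge, signs aside, than at the reactant end of the path. In every 100 steps computed alike whose labelled atoms bear over 0.10 e less charge, signs aside, at the transition state, acetonitrile in the conductor-like model lowers the barrier in 31, raises it in 33 and leaves it about the same in 36: this step belongs to the 36 with about the same barrier; in SMD acetonitrile lowers this step's barrier.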